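Start with what the drawing shows. The reactant `[H]/N=[C:7]1/[N:9](C)[CH:8]1C` is a three-membered ring made of C7, C8 and N9. C7 carries an exocyclic imine nitrogen with its own hydrogen. N9 carries a methyl group. C8 carries a methyl group and the hydrogen H8. The product `[H]/N=[CH:7]/[C:8](C)=[N:9]\C` is an open chain: C7 keeps its imine and now holds the former H8, and C8 is doubly bonded to N9, with both methyl groups where they were.

Setting the two drawings side by side gives the list of changes. C7-N9 breaks, which opens the ring. C8-H8 breaks and C7-H8 forms, so the hydrogen changes from one carbon to its neighbour. C8-N9 rises to a double bond. The reacting atoms H8, C7, C8 and N9 make up a ring of four atoms at the transition state.

What would one expect from the structures alone? The forecaster reasoned that opening the small ring and making two conjugated imines should push the reaction forward. It expected the hydrogen shift between neighbouring carbons to be the costly part, since the hydrogen would have to bridge with poor overlap. The forecaster thought the imine on C7 could take up electron density as the ring bond stretched, and that the lone pair on N9 could support C8 as it gave up its hydrogen. The barrier was guessed with both of these helps counted in. For the geometry, the forecaster argued that ring opening should set things going, so the ring bond would be further along than the new bond to hydrogen. It pictured the hydrogen as only part of the distance over to C7.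

The RGD1 data set reports no path followed from this saddle point at a DFT level; it assigned the saddle point to this reaction with a trained classifier. The saddle point and the energies are the set's: electronic energies at B3LYP-D3/TZVP in the gas phase, each side as the set optimised it. Ours, at B3LYP-D3(BJ)/def2-SVP on the set's geometries, are the bond orders (Wiberg, IAO basis) and the IAO charges. The direction told here is the opposite of the one that the set lists, and the barrier at the set's level is counted from the set's own energies of the saddle point and of the side told here as the reactant.

The optimised saddle point has C8-H8 at 1.26 Å and C7-N9 at 2.47 Å and C7-H8 at 1.57 Å at the transition state. On the ring bond's length, the forecast of 2.00 Å for C7-N9 is 0.47 Å shorter than the calculated value. For the new bond to hydrogen, the forecast of 1.35 Å for C7-H8 is 0.22 Å shorter than the calculated value.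

How far has each bond come? In bond orders the structure shows a C7-N9 bond order of 0.29 and a C8-H8 bond order of 0.52. The bond between C8 and N9 comes with a C8-N9 bond order of 1.42. The forecast that C7-N9 would be further along than C7-H8 at the transition state holds: at the transition state, C7-H8 is less advanced than C7-N9; by the shares of their change, 77% for C7-N9 and 34% for C7-H8. Against the other bond to hydrogen, at the transition state, C7-N9 is further along than C8-H8. Over all three, the three forming and breaking bonds have made 52% of their change in bond order on average at the transition state, and the saddle point is central.

Now the energies. The climb comes out as a barrier of 59.6 kcal/mol above the reactant. Set against that number, the blind forecast of 42.0 kcal/mol for the barrier lies 17.6 kcal/mol under the calculated value. Comparing the two sides, the calculation finds a -17.4 kcal/mol reaction energy. The way back has a reverse barrier of 77.0 kcal/mol above the product.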